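Question: for the rearrangement of `[CH2:7]=[CH:2][O:9][CH2:8][C:3](=[CH2:6])OC(=O)OC` to `C=C(CCC=O)OC(=O)OC`, what does "the barrier" mean, and which numbers may be quoted for it?

Start with the groups on the reacting atoms. C3 carries the oxygen of a methyl carbonate group and is joined to the methylene C8 and to the terminal methylene C6. O9 links C8 to the vinyl group made of C2 and C7, and C7 bears only hydrogens. In the step C7-C6 forms and O9-C8 breaks. C2-O9 rises to a double bond, which gives an aldehyde. C8-C3 rises to a double bond, while C7-C2 drops to a single bond and C3-C6 drops to a single bond. The reacting atoms form a ring of six atoms at the transition state, in a chair shape.

The forecaster reasoned that the carbonate oxygen stands on the middle carbon of the allyl part, away from both reacting ends, and that it should disturb the barrier only slightly. It thought that an acylated oxygen would be a weak lone-pair donor, so the barrier was expected to lie close to that of the unsubstituted parent, or slightly below it. For the reaction energy the forecaster argued that turning an enol ether into a true carbonyl group should release energy, and that the trade of a carbon-oxygen single bond for a carbon-carbon single bond would offset a part of this. The forecaster assumed that the enol carbonate would add next to nothing, since its alkene would have the same substitution on both sides.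

Now the convention: barriers are counted from the reactant at its lowest located minimum; unless something else is named they are given in electronic energy, in the gas phase, at ωB97M-V/def2-TZVP//B3LYP-D3(BJ)/def2-SVP. The saddle point stands at a barrier in electronic energy above the reactant at its lowest located minimum at ωB97M-V/def2-TZVP//B3LYP-D3(BJ)/def2-SVP in the gas phase that comes to 34.7 kcal/mol. The blind forecast of 28.0 kcal/mol for the barrier in electronic energy above the reactant at its lowest located minimum at ωB97M-V/def2-TZVP//B3LYP-D3(BJ)/def2-SVP in the gas phase came out 6.7 kcal/mol too low. On the energy of the whole step, the blind forecast of -19.0 kcal/mol for the reaction energy in electronic energy between the separate, relaxed molecules of the two sides at ωB97M-V/def2-TZVP//B3LYP-D3(BJ)/def2-SVP in the gas phase came out 0.6 kcal/mol too low, which counts as a hit.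

The kind of energy comes next. With the vibrations of the lowest level included, going from electronic energy to electronic energy with zero-point energy at B3LYP-D3(BJ)/def2-SVP in the gas phase lowers the barrier, counted from the reactant at its lowest located minimum, by 1.5 kcal/mol. The enthalpy of activation is the difference in heat content between saddle point and reactant, that is, electronic energy plus zero-point and thermal terms. For this molecule going from electronic energy to enthalpy at B3LYP-D3(BJ)/def2-SVP in the gas phase lowers the barrier, counted from the reactant at its lowest located minimum, by 1.9 kcal/mol. One kind further on, the calculation arrives at a barrier in free energy (harmonic, 1 atm) above the reactant at its lowest located minimum at ωB97M-V/def2-TZVP//B3LYP-D3(BJ)/def2-SVP in the gas phase that comes to 33.8 kcal/mol. With the other treatment of the low modes the result is a barrier in free energy (low modes after Grimme, 1 atm) above the reactant at its lowest located minimum at ωB97M-V/def2-TZVP//B3LYP-D3(BJ)/def2-SVP in the gas phase that comes to 33.7 kcal/mol. At the other standard state one finds a barrier in free energy (low modes after Grimme, 1 M) above the reactant at its lowest located minimum at ωB97M-V/def2-TZVP//B3LYP-D3(BJ)/def2-SVP in the gas phase that comes to 33.7 kcal/mol.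

The starting point of the count remains. The path itself ends at a minimum of its own, and from there the same saddle point has a barrier in electronic energy above the minimum at the reactant end of the path at ωB97M-V/def2-TZVP//B3LYP-D3(BJ)/def2-SVP in the gas phase that comes to 32.7 kcal/mol.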